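`Clc1ccc([C:1]#[N+:8][S-:6])cc1.CCO[C:2]#[CH:7]>>CCO[c:2]1[c:1](-c2ccc(Cl)cc2)[n:8][s:6][cH:7]1`

`Clc1ccc([C:1]#[N+:8][S-:6])cc1.C[C:2]#[CH:7]>>C[c:2]1[c:1](-c2ccc(Cl)cc2)[n:8][s:6][cH:7]1`

One class holds both reactions shown: taken from left to right as drawn, either one is a 1,3-dipolar cycloaddition of a nitrile sulfide to an alkyne.

Same in both: one molecule on the left-hand side is the para-chlorophenyl nitrile sulfide, with the aryl ring on C1, C1 triple-bonded to N8, and N8 bonded to S6. It carries a formal plus on N8 and a formal minus on S6. The other molecule on the left is a terminal alkyne, C2 triple-bonded to C7, with a hydrogen on C7. The right-hand side of each member is a single molecule containing a new five-membered ring of three carbons, one nitrogen and one sulfur. Going round that ring: C1, C2, C7, S6, N8, then back to C1.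

Two bonds form, C1-C2 and S6-C7. Gone are the triple bonds in C1-N8 and C2-C7, though each of these atom pairs stays linked, now by a ring bond. No link between labelled atoms is lost, and the formal charges on N8 and S6 are gone.

The one change between the members is the group on C2: ethoxy in the ethoxy member, methyl in the methyl member. On the left, the ethoxy member has its oxygen bonded straight to C2, with the ethyl part beyond that oxygen, and the methyl member has its methyl carbon bonded straight to C2. So in both, the group stands on an atom whose bonds change. On the right it is still on C2, now a ring atom between C1 and C7.

Neither kind of energy has structures of its own: structures and harmonic frequencies are those of B3LYP-D3(BJ)/def2-SVP; a difference of 1.0 kcal/mol or less is too close to call; above that, the lower reaction energy is the more negative or less positive one; one definition serves both members: right-hand side less left-hand side, taken between the separate, relaxed molecules of the two sides; neither the level nor the medium changes: each number is a reaction energy at B3LYP-D3(BJ)/def2-SVP in the gas phase; zero-point correction means adding, for each molecule, the energy that its harmonic vibrations keep at absolute zero.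

The ethoxy member has a reaction energy of -85.4 kcal/mol in electronic energy, the methyl member one of -77.2 kcal/mol; the two differ by 8.2 kcal/mol, with the ethoxy member the lower.

In the zero-point-corrected energy the ethoxy member shows a reaction energy of -81.1 kcal/mol, the methyl member one of -72.7 kcal/mol; the two differ by 8.4 kcal/mol, with the ethoxy member the lower.

The difference, the methyl member's reaction energy less the ethoxy member's, is itself a reaction energy: that of a formal exchange, the methyl member's reaction run forwards and the ethoxy member's run backwards.

As the kind of energy changes, the ethoxy member's reaction energy shifts by +4.3 kcal/mol, the methyl member's by +4.5 kcal/mol; that takes the difference from +8.2 kcal/mol to +8.4 kcal/mol: a change of 0.2 kcal/mol.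

From 325 reactions of this class 434 pairs were formed and counted: 0.1 kcal/mol is the median size of a difference's change, 4.1 kcal/mol that of a reaction energy's shift; in eight pairs out of ten the change is 0.3 kcal/mol or less; a lower member is named in electronic energy in 229 pairs; in the zero-point-corrected energy that member stays lower in 218, gives way in none, and the call is too close in 11; this pair is one of the pairs counted for the class.

Looking ahead to the next pair of this class, take the difference as it stands in electronic energy and use that value in the zero-point-corrected energy: eight pairs out of ten stay within 0.3 kcal/mol; the lower member stays the lower in 218 of 229 pairs that can be ranked; a difference changes by 0.1 kcal/mol in the median, a reaction energy on its own shifts by 4.1 kcal/mol: at least twice as much; agreement between the two settings is counted; the accuracy of the harmonic treatment is a separate matter.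

Carried over unchanged, this pair's difference would be off by 0.2 kcal/mol, within the 0.3 kcal/mol allowed; the ranking is the same both times: the ethoxy member lies lower in electronic energy and in the zero-point-corrected energy.

How often such an estimate holds was counted on some computed cases of the class; for further cases it may hold less often.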